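The ring of six atoms in which the bonds change lies inside the single molecule on the left of this reaction: `CS[C:9](=[S:1])[O:3][CH2:6][CH2:4]c1ccoc1>>CS[C:9]([SH:1])=[O:3].c1cc([CH:4]=[CH2:6])co1`. As drawn, from left to right, this step is a Chugaev elimination. The ring consists of S1, C9, O3, C6, C4 and H4. The molecule on the left is a xanthate ester with two sulfur atoms on C9: S1 is the thiocarbonyl sulfur, and the other belongs to a methylsulfanyl group. On the alkyl side of the ester, O3 sits on the methylene carbon C6. The neighbouring carbon C4 carries H4 and a furan ring. That ring has five atoms, one of them oxygen, and its point of attachment is a ring carbon with no bond to the ring oxygen. The right side has two molecules. One is a dithiocarbonate in which C9 is a carbonyl carbon, with O3 as the carbonyl oxygen and S1 as a thiol sulfur bearing the former H4. The other is a vinylfuran, with C6 as the methylene end of the vinyl group and C4 as the end attached to the furan ring. New on the product side is H4-S1. Gone are H4-C4 and C6-O3. As drawn, C4-C6 rises to a double bond, O3-C9 rises to a double bond, and C9-S1 drops to a single bond. Everything here is at B3LYP-D3(BJ)/def2-SVP in the gas phase, the geometries and harmonic frequencies too; each reaction energy is the difference between the separate, relaxed molecules of the two sides: what the product side has, less what the reactant side has; throughout this class one molecule becomes two. In electronic energy the reaction energy is 12.6 kcal/mol, with zero-point energy 7.2 kcal/mol: this step's correction comes to -5.4 kcal/mol. Zero-point energy is what vibrations hold even at absolute zero; where one molecule splits, some of its vibrations turn into translation and rotation of the two parts, which takes from the product side's zero-point energy. Over all 8,144 computed steps in which one molecule becomes two, whatever their class, none larger than 24 non-hydrogen atoms, the middle one of the corrections is -3.8 kcal/mol; four in five stay between -5.0 kcal/mol and -2.4 kcal/mol; for any such step of a class not counted here: take 3.8 kcal/mol off its electronic reaction energy; margin 1.4 kcal/mol. Within the class, over 152 counted steps, the correction has its median at -5.0 kcal/mol; -5.5 kcal/mol to -4.5 kcal/mol holds four of five; the step told here stands inside that range. The finer rule puts the reaction energy with zero-point energy of a further step of the class at its electronic reaction energy less 5.0 kcal/mol, margin 0.5 kcal/mol, that range's farthest reach from its median; what the margin covers is the correction's spread, not the error of a reaction energy. Worked on this step, the rule by the count of molecules gives 8.8 kcal/mol; computed: 7.2 kcal/mol; 1.6 kcal/mol apart, outside the count's margin of 1.4 kcal/mol. By the class's rule the estimate is 12.6 kcal/mol less 5.0 kcal/mol, or 7.6 kcal/mol: a gap of 0.4 kcal/mol to the computed 7.2 kcal/mol, inside that rule's margin of 0.5 kcal/mol; of the two the class's rule lands nearer.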